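Start with the bonds that have to be made and broken, by their atom labels, in this reaction: `c1cc(C2CCC2)cc([C:6]2=[CH:3][C:4](=[O:1])[C:7](=[O:10])[O:2]2)c1>>c1cc(C2CCC2)cc([C:6]([CH:3]=[C:4]=[O:1])=[O:2])c1.[C-:7]#[O+:10]`. The step drawn here, read from left to right, is a loss of carbon monoxide from a furan-2,3-dione to an alpha-oxoketene.

Which bonds are gone on the product side? O2-C7 and C7-C4 are both broken, and both of them end at C7. Which bonds are new? None joins a new pair of atoms: every bonded pair on the product side is bonded already in the reactant.

Now take the molecules, and begin on the left. The reactant holds a five-membered ring of four carbons and one oxygen. Walk round it by its labels: O2 is bonded to C6 and C7, C6 is double-bonded to C3, C3 carries one hydrogen and is bonded to C4, C4 bears the carbonyl oxygen O1 and is bonded to C7, and C7 bears the carbonyl oxygen O10. What sits on C6? A phenyl ring, which carries a cyclobutyl group in the meta position.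

And on the right? Two molecules stand there. One is the open-chain alpha-oxoketene: C6 is now a ketone carbon with O2 as its oxygen and keeps its phenyl ring, C3 with its hydrogen links C6 to C4, and C4 with O1 forms the ketene end. The other is carbon monoxide, built from C7 and O10.

What happens to the bonds between those atoms? O2-C6 rises to a double bond, C3-C6 drops to a single bond, C4-C3 rises to a double bond, and C7-O10 rises to a triple bond.

By reaction energy is meant the difference between the separate, relaxed molecules of the two sides; the comparison is of electronic energies in the gas phase; one set of geometries, optimised at B3LYP-D3(BJ)/def2-SVP, serves both levels. For this step the calculation gives a reaction energy of 22.9 kcal/mol at B3LYP-D3(BJ)/def2-SVP and of 16.5 kcal/mol at B3LYP-D3(BJ)/def2-TZVP; that is a shift of -6.4 kcal/mol. Over 350 counted steps of this class, shifts run from -7.7 kcal/mol to -6.1 kcal/mol in eight cases of ten, with a median of -6.6 kcal/mol; among those counted, this step lies inside that span. For a further step in this class, the reaction energy at B3LYP-D3(BJ)/def2-TZVP is estimated as the one at B3LYP-D3(BJ)/def2-SVP less 6.6 kcal/mol, give or take 1.1 kcal/mol, that span's farthest reach from its median; the margin is on the shift between the two levels alone, not on how accurate either level is. Worked on this step, 22.9 kcal/mol less 6.6 kcal/mol makes 16.3 kcal/mol, where B3LYP-D3(BJ)/def2-TZVP gives 16.5 kcal/mol; 0.2 kcal/mol apart, inside the margin.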